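Bonds to make and break, by atom label, read off `C/[CH:10]=[CH:9]/Cl.C[C:8](=[O:3])[O:2][OH:6]>>C[C@H:10]1[C@H:9](Cl)[O:6]1.C[C:8]([OH:3])=[O:2]`. The step drawn here, read from left to right, is an epoxidation of an alkene by a peracid (the Prilezhaev reaction). Three bonds form: C10-O6, C9-O6 and H6-O3. Two break: O6-H6 and O6-O2. On the left stands the alkene `C/[CH:10]=[CH:9]/Cl`, with a double bond between C10 and C9; C10 carries a methyl group and C9 a chlorine atom, and the two substituents are trans as drawn. The other reactant is the peracid `C[C:8](=[O:3])[O:2][OH:6]`, peracetic acid. Its terminal peroxide oxygen is O6, which carries H6, and its carbonyl group is C8 double-bonded to O3. On the right stands the epoxide `C[C@@H:10]1[O:6][C@H:9]1Cl`, a three-membered ring of C10, C9 and O6, beside acetic acid `C[C:8](=[O:2])[OH:3]`. In the ring, C10-C9 drops to a single bond. In the acid, O2-C8 rises to a double bond and C8-O3 drops to a single bond, which makes O3 the hydroxyl oxygen.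

The two reaction energies told here are taken between the separate, relaxed molecules of the two sides, as the product side's energy less the reactant side's; everything here is at B3LYP-D3(BJ)/def2-SVP in the gas phase, the geometries and harmonic frequencies too; the class is one in which two molecules become two others. A correction of +1.4 kcal/mol leads from this step's reaction energy of -49.7 kcal/mol in electronic energy to -48.3 kcal/mol with zero-point energy. The correction is a change in zero-point energy, the energy that every vibration keeps even at absolute zero: the product side's less the reactant side's. Over 2,071 computed steps of every class in which two molecules become two others (up to 23 non-hydrogen atoms), the corrections centre on a median of +1.2 kcal/mol, with four in five between -0.2 kcal/mol and +1.8 kcal/mol; for a similar step of a class not counted here: add 1.2 kcal/mol to its electronic reaction energy; margin 1.4 kcal/mol. A step run backwards has the opposite correction, though, so that estimate holds only for steps like those counted. Counting this class alone, 503 steps give a median correction of +1.4 kcal/mol, four in five between +1.0 kcal/mol and +1.7 kcal/mol; this step lies inside that range. Knowing the class sharpens the estimate: add 1.4 kcal/mol to the electronic reaction energy of a further step to reach the one with zero-point energy, margin 0.4 kcal/mol, as far as that range reaches from the median; both margins are on the correction between the two kinds of energy, neither on the level's own error. Worked on this step, the rule by the count of molecules gives -48.5 kcal/mol; computed: -48.3 kcal/mol; 0.2 kcal/mol apart, inside the count's margin of 1.4 kcal/mol. With the class's median, -49.7 kcal/mol plus 1.4 kcal/mol, the estimate for this step, -48.3 kcal/mol, meets the computed value to the tenth; of the two the class's rule lands nearer.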